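Read the reactant `C=[C:9]=[C:1](O)[N:4](N)[C:7](=C)N` atom by atom. C1 carries a hydroxyl group and is double-bonded to C9, the central carbon of an allene whose other end is a plain methylene. C1 is also single-bonded to N4. That nitrogen bears an amino group of its own and a third substituent, C7, which is the inner carbon of a vinyl unit and holds an amino group as well.

Now the product, `C=[C:9]([C:7](=C)N)/[C:1](O)=[N:4]/N`. C7, with its methylene and its amino group, sits on C9. N4 keeps its amino group and is double-bonded to C1, and the hydroxyl group stays on C1. The whole aminovinyl group has changed places, from nitrogen to the neighbouring carbon but one.

The bookkeeping is short. C7-N4 breaks. C9-C7 forms. C1-C9 drops to a single bond, and C1-N4 rises to a double bond. The four reacting atoms C1, N4, C7 and C9 form a ring of four at the transition state, so the migrating carbon is held by both the atom it is bonded to in the reactant and the atom it is bonded to in the product.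

That raises practical questions. How close is C7 to each of its two partners at the saddle point? Which of the two bonds has changed by the greater share? And what does a four-membered arrangement like this cost?

On the distances, the calculation gives lengths of 1.61 Å for C7-N4 and 1.86 Å for C9-C7 at the transition state. To put shares on the bonds a definition is needed: the bond orders are of Wiberg's kind, in the IAO basis and the charges are IAO charges, at B3LYP-D3(BJ)/def2-SVP on the data set's geometries. The calculation finds a C7-N4 bond order of 0.73 at the transition state and a C9-C7 bond order of 0.54. On how far each has come: C7-N4 has made 30% of its change in bond order, and C9-C7 has made 54% of its change in bond order. Comparing the two, at the transition state, C7-N4 is less advanced than C9-C7. What of the two bonds in the backbone that only change order? There the calculation gives a C1-C9 bond order of 1.27 at the transition state and a C1-N4 bond order of 1.34. Does the saddle point look like either side? On average, the two forming and breaking bonds have made 42% of their change in bond order on average, and the saddle point is central.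

Is the migrating carbon charged while it sits between its two partners? The calculation shows C7 with a charge of 0.22 e at the transition state, beside C9 with a charge of -0.16 e and N4 with a charge of -0.08 e.

Now the energies, with the convention stated once: the level is B3LYP-D3/TZVP in the gas phase and the energies are given in electronic energy, unless something else is named; a barrier is counted from the reactant as the data set optimised it on its own. The RGD1 data set reports no path followed from this saddle point at a DFT level; it assigned the saddle point to this reaction with a trained classifier; the energies, at B3LYP-D3/TZVP, are the set's own, and the bond orders and charges are ours, at B3LYP-D3(BJ)/def2-SVP on the set's geometries. The data set lists this step in the opposite direction: the side told here as the reactant is the one that it lists as the product, and the barrier told here is counted from the data set's own energies of the saddle point and of that side.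

How high is the climb to this four-membered arrangement? The calculation gives a barrier of 43.4 kcal/mol in electronic energy at B3LYP-D3/TZVP in the gas phase (above the reactant as the data set optimised it on its own). How do the two sides compare? The calculation gives a reaction energy in electronic energy at B3LYP-D3/TZVP in the gas phase (between the molecules of the two sides, each as the data set optimised it on its own) that comes to -35.0 kcal/mol. For the way back, with C7 returning to nitrogen, the calculation gives a reverse barrier in electronic energy at B3LYP-D3/TZVP in the gas phase (above the product as the data set optimised it on its own) that comes to 78.4 kcal/mol.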